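Bonds to make and break in `C[CH2:7][NH:3][CH:9]=O>>[H]/[N:3]=[CH:7]\C.O=[CH2:9]`: C9-H7 forms, C7-H7 breaks, N3-C9 breaks, and C7-N3 rises to a double bond. By its class are meant the steps of two public data sets, computed anew, that share its pattern of bonds formed, broken and changed in order between the same elements.

Note to self on the reactant: it is one molecule, the formamide of ethylamine, a secondary amide. Its chain runs methyl carbon, C7, N3, C9, and the oxygen sits on C9 as a carbonyl. C7 is the methylene carbon of the ethyl group: it bears the methyl group, N3, H7 and one further hydrogen. N3 bears C7, C9 and its own hydrogen. C9 is the formyl carbon: besides N3 and the carbonyl oxygen it bears one hydrogen. The reactant has no ring, and every atom is neutral as drawn.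

Now the atoms that react. H7 is the hydrogen that changes partner: it starts on C7 and ends on C9, so it crosses from the ethyl end of the molecule to the formyl end. N3 stands between the two carbons that trade it. C7 and C9 are each bound to N3 in the reactant and have no bond to each other. At the saddle point the reacting atoms form a ring of four atoms: C7, H7, C9 and N3.

One molecule goes in, two come out. The new double bond C7-N3 makes the imine of acetaldehyde, with N3 bearing one hydrogen and C7 bearing the methyl group and one hydrogen. The new bond C9-H7 makes formaldehyde: C9 now bears two hydrogens and the oxygen.

Barriers from the minimum at the reactant end of the path, in electronic energy, in the gas phase, on geometries optimised at B3LYP-D3(BJ)/def2-SVP. From B3LYP/def2-SVP to B3LYP-D3(BJ)/def2-SVP this step's barrier goes from 87.0 kcal/mol to 86.8 kcal/mol: by -0.2 kcal/mol. Over 86 steps of the class, computed alike, that change has a median of -0.3 kcal/mol; its middle eight tenths run from -0.7 kcal/mol to +0.2 kcal/mol: this step lies inside that span. Between B3LYP/def2-SVP and B3LYP-D3(BJ)/def2-SVP the class's median move is small, -0.3 kcal/mol: on a next step of this class computed alike it is the allowance that counts: 0.5 kcal/mol around the barrier at B3LYP/def2-SVP with the median added, as in eight of ten or more of these steps. For this step too the sum came within the allowance: 86.7 kcal/mol, 0.1 kcal/mol from its barrier at B3LYP-D3(BJ)/def2-SVP; without the median added the miss is 0.2 kcal/mol; this step is itself among the 86 steps counted.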